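The step in question is `CC/[N:8]=[C:6](\C)[N:3](C)[C:4](=O)CC(=O)OC>>CC[N:8](/[C:6](C)=[N:3]/C)[C:4](=O)CC(=O)OC`. Start with the left side. N3 carries a methyl group and the acyl carbon C4, and C4 has its carbonyl oxygen and a methylene group that leads on to a methyl ester. C6 carries a methyl group and stands between N3 and N8, and N8 carries an ethyl group. On the right side C4 is bonded to N8, and N3 keeps its methyl group and C6. So C4-N8 forms and C4-N3 breaks, while N3-C6 rises to a double bond and C6-N8 drops to a single bond.

The step drawn here, read from left to right, is a 1,3-shift of an acyl group between the two nitrogens of an amidine.

What does a single figure for this step stand for? How high is the saddle point over the reactant? Does that height stay put when the kind of energy changes? Does it stay put when the level changes on the same geometries? The terms have to be fixed before any figure can be trusted: barriers are counted from the reactant at its lowest located minimum; unless something else is named they are given in electronic energy, in the gas phase, at ωB97M-V/def2-TZVP//B3LYP-D3(BJ)/def2-SVP. On those terms the step costs a barrier of 28.2 kcal/mol in electronic energy above the reactant at its lowest located minimum at ωB97M-V/def2-TZVP//B3LYP-D3(BJ)/def2-SVP in the gas phase.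

That is bare electronic energy, so what does it leave out? Zero-point energy is the vibrational energy that a molecule retains even in its lowest vibrational state. Counting it, the calculation arrives at a barrier of 27.1 kcal/mol in electronic energy with zero-point energy above the reactant at its lowest located minimum at ωB97M-V/def2-TZVP//B3LYP-D3(BJ)/def2-SVP in the gas phase. And at the level of the geometry? Going from electronic energy to electronic energy with zero-point energy at B3LYP-D3(BJ)/def2-SVP in the gas phase lowers the barrier, counted from the reactant at its lowest located minimum, by 1.1 kcal/mol.

What about enthalpy? The saddle point now stands at a barrier of 26.8 kcal/mol in enthalpy above the reactant at its lowest located minimum at ωB97M-V/def2-TZVP//B3LYP-D3(BJ)/def2-SVP in the gas phase. The level of the geometry offers a second look. Going from electronic energy to enthalpy at B3LYP-D3(BJ)/def2-SVP in the gas phase lowers the barrier, counted from the reactant at its lowest located minimum, by 1.4 kcal/mol.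

Free energy is next, and the calculation places the saddle point at a barrier of 27.7 kcal/mol in free energy (harmonic, 1 atm) above the reactant at its lowest located minimum at ωB97M-V/def2-TZVP//B3LYP-D3(BJ)/def2-SVP in the gas phase. Once more, a second look: going from electronic energy to free energy (harmonic, 1 atm) at B3LYP-D3(BJ)/def2-SVP in the gas phase moves the barrier, counted from the reactant at its lowest located minimum, by 0.5 kcal/mol, which counts as about the same. And the low modes? Their other treatment brings a barrier of 27.4 kcal/mol in free energy (low modes after Grimme, 1 atm) above the reactant at its lowest located minimum at ωB97M-V/def2-TZVP//B3LYP-D3(BJ)/def2-SVP in the gas phase. Going from electronic energy to free energy (low modes after Grimme, 1 atm) at B3LYP-D3(BJ)/def2-SVP in the gas phase moves the barrier, counted from the reactant at its lowest located minimum, by 0.8 kcal/mol, which counts as about the same.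

The last choice of this kind is the standard state. For the harmonic treatment the calculation has a barrier of 27.7 kcal/mol in free energy (harmonic, 1 M) above the reactant at its lowest located minimum at ωB97M-V/def2-TZVP//B3LYP-D3(BJ)/def2-SVP in the gas phase. For the low modes after Grimme it has a barrier of 27.4 kcal/mol in free energy (low modes after Grimme, 1 M) above the reactant at its lowest located minimum at ωB97M-V/def2-TZVP//B3LYP-D3(BJ)/def2-SVP in the gas phase.

Now hold the geometries still and ask what the level alone does. With the saddle point and the minima on both sides kept as optimised at B3LYP-D3(BJ)/def2-SVP, the barrier in electronic energy above the reactant at its lowest located minimum in the gas phase comes to 26.9 kcal/mol at B3LYP-D3(BJ)/def2-SVP, 27.6 kcal/mol at B3LYP-D3(BJ)/6-31G(d), 27.9 kcal/mol at B3LYP-D3(BJ)/def2-TZVP, 27.1 kcal/mol at ωB97X-D/def2-TZVP and 28.2 kcal/mol at ωB97M-V/def2-TZVP. Taking the levels in turn, set against B3LYP-D3(BJ)/def2-SVP, B3LYP-D3(BJ)/6-31G(d)//B3LYP-D3(BJ)/def2-SVP moves the barrier, counted from the reactant at its lowest located minimum, by 0.7 kcal/mol, which counts as about the same, both in electronic energy in the gas phase. Next, set against B3LYP-D3(BJ)/def2-SVP, B3LYP-D3(BJ)/def2-TZVP//B3LYP-D3(BJ)/def2-SVP moves the barrier, counted from the reactant at its lowest located minimum, by 1.0 kcal/mol, which counts as about the same, both in electronic energy in the gas phase. Last, set against B3LYP-D3(BJ)/def2-SVP, ωB97X-D/def2-TZVP//B3LYP-D3(BJ)/def2-SVP moves the barrier, counted from the reactant at its lowest located minimum, by 0.2 kcal/mol, which counts as about the same, both in electronic energy in the gas phase.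

Where does the step lead? The path has a reaction energy of 0.5 kcal/mol in electronic energy between the minima at the two ends of the path at B3LYP-D3(BJ)/def2-SVP in the gas phase. The calculation also finds a reaction energy of 0.5 kcal/mol in electronic energy between the minima at the two ends of the path at ωB97M-V/def2-TZVP//B3LYP-D3(BJ)/def2-SVP in the gas phase.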